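Take `C[N:8]1N[CH:1](C)[O:5][CH2:3]1>>C[N:8]1N[CH:1]1C.[O:5]=[CH2:3]` and ask which bonds have to be made and broken among C1, O5, C3 and N8. This step is classed by the bonds that change in it: a carbon-nitrogen bond forms, a carbon-nitrogen bond breaks, a carbon-oxygen bond breaks and a carbon-oxygen single bond becomes a double bond; the other members are steps that start from one molecule, taken from two public data sets and computed anew, that share this pattern. For the class it counts which bonds change and which of them share an atom, nothing else in the molecule; no member has more than 10 non-hydrogen atoms.

What are you looking at on the left? You have one molecule, `C[CH:1]1N[N:8](C)[CH2:3][O:5]1`, a saturated ring of five atoms: N8, a nitrogen with one hydrogen, C1, O5 and C3. What sits at the reacting atoms? C1 bears a methyl group and one hydrogen, C3 is a methylene carbon between O5 and N8, and N8 bears a methyl group and is bonded to the other ring nitrogen. O5 bears nothing beyond its two ring bonds. Now take the changes one at a time. C1-O5 breaks, and C3-N8 breaks. C1-N8 forms, and C3-O5 rises to a double bond. At the saddle point the reacting atoms C1, O5, C3 and N8 form a ring of four atoms. What do you have on the right? You have two molecules. In `C[CH:1]1N[N:8]1C` the new C1-N8 bond closes a ring of three atoms, C1, N8 and the other nitrogen. The second molecule, `[CH2:3]=[O:5]`, is formaldehyde, where C3 now bears two hydrogens and a double bond to O5.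

On geometries from B3LYP-D3(BJ)/def2-SVP throughout: electronic energies in the gas phase, with barriers from the minimum at the reactant end of the path. 88.1 kcal/mol at M06-2X/def2-TZVP, 86.5 kcal/mol at ωB97M-V/def2-TZVP: this step's barrier moves by -1.6 kcal/mol between the two. Among the 128 steps of its class computed alike the median move is -2.5 kcal/mol; between -3.8 kcal/mol and -1.5 kcal/mol lie eight of ten: this step lies inside that span. What to allow for on a next step of this class computed alike: 1.3 kcal/mol around the barrier at M06-2X/def2-TZVP with the class's median added, as in eight of ten or more of these steps. With nothing added this step's barriers at M06-2X/def2-TZVP and at ωB97M-V/def2-TZVP lie 1.6 kcal/mol apart; the class's median added gives a sum of 85.6 kcal/mol, 0.9 kcal/mol away: within the allowance. This step belongs to the 128 steps counted.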